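`C/C=[C:8](C)/[C:3](=[CH:5]/N)[NH2:7]`

Notes to self on a vinyl shift. The ring to keep in view has three atoms, C3, C5 and C8, and it exists as a ring of reacting atoms only at the saddle point. The full step is `C/C=[C:8](C)/[C:3](=[CH:5]/N)[NH2:7]>>C/C=[C:8](\C)[CH:5](N)[C-:3]=[NH2+:7]`.

Reading the reactant `C/C=[C:8](C)/[C:3](=[CH:5]/N)[NH2:7]`: C8 is the substituted alkene carbon that carries a methyl group, and it is bonded to C3. C3 bears the amino nitrogen N7 and is drawn with a double bond to C5, which carries the other amino group and one hydrogen. In the product `C/C=[C:8](\C)[CH:5](N)[C-:3]=[NH2+:7]` the butenyl group has changed its seat. C8-C5 forms, C3-C8 breaks. As drawn, C3-C5 drops to a single bond and C3-N7 rises to a double bond, which leaves C3 with a formal negative charge and N7 with a formal positive one. C3 keeps only two neighbours in the product, C5 and N7. So one carbon group walks from one carbon to the adjacent one, and at the crossing point C8 is in contact with both.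

The saddle point and the minima on both sides were optimised at B3LYP-D3(BJ)/def2-SVP in the gas phase. Every other level below is a single point on those same structures.

Questions I want answered. How high is the climb to that three-atom ring? What do the other levels give for it? How does the number move when the dispersion term is switched off, and when the level is changed along with the basis set? And what does the charge-separated product cost against the reactant?

Convention before any energy: unless something else is named, an energy here is an electronic energy at B3LYP-D3(BJ)/def2-SVP in the gas phase, and a barrier is counted from the minimum at the reactant end of the path.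

Barriers, one level after another: with the saddle point and the minima on both sides kept as optimised at B3LYP-D3(BJ)/def2-SVP, the barrier in electronic energy above the minimum at the reactant end of the path in the gas phase comes to 61.7 kcal/mol at B3LYP-D3(BJ)/def2-SVP, 61.7 kcal/mol at B3LYP/def2-SVP, 61.0 kcal/mol at M06-2X/def2-TZVP and 61.0 kcal/mol at ωB97M-V/def2-TZVP.

Reaction energies get their own paragraph. For the geometry's own level the calculation gives a reaction energy in electronic energy between the minima at the two ends of the path at B3LYP-D3(BJ)/def2-SVP in the gas phase that comes to 38.2 kcal/mol. With the dispersion term left out it gives a reaction energy in electronic energy between the minima at the two ends of the path at B3LYP/def2-SVP//B3LYP-D3(BJ)/def2-SVP in the gas phase that comes to 38.4 kcal/mol. The next level in line gives a reaction energy in electronic energy between the minima at the two ends of the path at M06-2X/def2-TZVP//B3LYP-D3(BJ)/def2-SVP in the gas phase that comes to 37.0 kcal/mol. The fourth level gives a reaction energy in electronic energy between the minima at the two ends of the path at ωB97M-V/def2-TZVP//B3LYP-D3(BJ)/def2-SVP in the gas phase that comes to 34.1 kcal/mol.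

Now the shifts of the barrier against the geometry's own level, same order. As for the dispersion correction, at B3LYP-D3(BJ)/def2-SVP, in electronic energy, the D3(BJ) dispersion term moves the barrier, counted from the minimum at the reactant end of the path, by 0.0 kcal/mol, which counts as about the same. For the next level the calculation finds that going from B3LYP-D3(BJ)/def2-SVP to M06-2X/def2-TZVP//B3LYP-D3(BJ)/def2-SVP, in electronic energy in the gas phase, moves the barrier, counted from the minimum at the reactant end of the path, by 0.7 kcal/mol, which counts as about the same. For the remaining one it finds that going from B3LYP-D3(BJ)/def2-SVP to ωB97M-V/def2-TZVP//B3LYP-D3(BJ)/def2-SVP, in electronic energy in the gas phase, moves the barrier, counted from the minimum at the reactant end of the path, by 0.7 kcal/mol, which counts as about the same.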